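`Cl[C:5]#[N+:4][O-:9].CS(=O)(=O)[C:2]#[N:7]`

Which bonds have to be made between C5, N4, O9, C2 and N7 in `Cl[C:5]#[N+:4][O-:9].CS(=O)(=O)[C:2]#[N:7]>>CS(=O)(=O)[c:2]1[o:9][n:4][c:5](Cl)[n:7]1`, which others change, and how high is the barrier of this step?

As drawn, from left to right, this step is a 1,3-dipolar cycloaddition of a nitrile oxide to a nitrile.

Two new bonds form: C5-N7 and O9-C2. No bond breaks as drawn. C5-N4, a triple bond in the nitrile oxide, drops to a double bond. N7-C2, a triple bond in the nitrile, drops to a double bond as well. N4-O9 is drawn as a single bond on both sides of the arrow.

The nitrile oxide is a short linear chain. A chlorine atom stands on C5, C5 is triply bonded to N4, and N4 is singly bonded to O9. N4 bears a formal positive charge and O9 a formal negative charge. The chlorine is the one substituent of this molecule, and O9 is its terminal atom.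

The nitrile is a sulfonyl cyanide. C2 is triply bonded to the terminal N7, and its other bond goes to the sulfur of a methylsulfonyl group, whose sulfur also carries two doubly bonded oxygen atoms and a methyl group.

The two ends of the nitrile oxide, C5 and O9, add across the triple bond of the nitrile, C5 to the nitrogen N7 and O9 to the carbon C2. The product is a neutral five-membered ring, closed by the two new bonds, with two carbon atoms, two nitrogen atoms and one oxygen atom. The formal charges on N4 and O9 are gone, C5 bears the chlorine and C2 bears the methylsulfonyl group.

Electronic energies in the gas phase, barriers from the separated molecules; both levels on geometries from B3LYP-D3(BJ)/def2-SVP.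

From B3LYP-D3(BJ)/def2-SVP to ωB97M-V/def2-TZVP this step's barrier goes from 2.7 kcal/mol to 7.0 kcal/mol: by +4.3 kcal/mol.

The 32 steps of its class computed alike show +3.8 kcal/mol in the median for that change, eight of ten between +3.2 kcal/mol and +4.5 kcal/mol: this step lies inside that span.

In eight of ten or more of these steps the class's median, added to the barrier at B3LYP-D3(BJ)/def2-SVP, gave the barrier at ωB97M-V/def2-TZVP to within 0.7 kcal/mol: on a next step of the class computed alike allow for that much.

For this step too the sum came within the allowance: 6.5 kcal/mol, 0.5 kcal/mol from its barrier at ωB97M-V/def2-TZVP; without the median added the miss is 4.3 kcal/mol; this step is one of the 32 steps counted.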